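How high is the barrier of the one step drawn below?

The step is this: `COc1ccc2n(cc(c2c1)C(N(C[CH:1]=[CH2:9])c1c(c(cc([c:5]1)C(=O)OC(C)(C)C)-c1cnn(C)c1)F)=O)C(=O)C>>c1(cn(C)nc1)-c1c(c2N(C(=O)c3cn(C(C)=O)c4ccc(cc43)OC)C[C@H:1]([CH2:9])[c:5]2c(C(OC(C)(C)C)=O)c1)F`

As drawn, the step is an attack of an aryl radical on an allyl group that closes a five-membered ring.

Which bonds change? C5 is an aromatic ring carbon with an open valence and no hydrogen. C1 is the inner carbon of the allyl double bond, and C9 is its terminal carbon. One bond forms, C1-C5. C9-C1 turns into a single bond. In the product, the open valence stands on C9, a methylene end outside the new ring.

What stands around the reacting atoms? C5 has two ring neighbours: the carbon bearing the amide nitrogen and the carbon bearing the tert-butyl ester group. The fluorine stands on the other neighbour of the nitrogen-bearing carbon. That nitrogen holds the allyl group, so three atoms link C5 to C1.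

How long are the two bonds at the transition state? The computed structure has C1-C5 at 2.33 Å at the transition state, with C9-C1 at 1.34 Å in the transition state. The allyl double bond appears as C9-C1 at 1.32 Å at the reactant end of the path. The new ring carries a C1-C5 separation of 1.53 Å at the product end of the path, and beside it stands C9-C1 at 1.48 Å at the product end of the path.

What does this geometry cost? For the height of the step, gas-phase electronic energy is meant, counted from the minimum on the reactant side. Both geometries and energies were computed with a neural network potential, OrbMol v2. The climb to the transition state comes out as a 1.7 kcal/mol barrier. The path was traced from one initial conformer.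

Where does the step end? The calculation finds a -33.2 kcal/mol reaction energy from the first minimum to the last. The potential stands in for ωB97M-V with def2-TZVPD.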